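Two molecules meet. `C[N:4]=[N+:3]=[N-:7]` is a chain of three nitrogens. N4 carries the methyl group, N3 in the middle carries the formal positive charge and no substituent, and N7 at the other end carries the formal negative charge and nothing else. The other molecule, `CC(C)O[CH:6]=[C:9](C)C`, has a double bond between C6 and C9. C6 carries one hydrogen and the isopropoxy group, bound through its oxygen. C9 carries two methyl groups and no hydrogen. The two ends of the double bond differ, and so do the two ends of the nitrogen chain.

These ends can pair up in two ways. The paths take their names from C9, the methyl-bearing carbon: does it end up on N7, the terminal nitrogen, or on N4, the substituted nitrogen? On the methyl-bearing carbon at terminal nitrogen path, `C[N:4]=[N+:3]=[N-:7].CC(C)O[CH:6]=[C:9](C)C>>CC(C)O[C@H:6]1[N:4](C)[N:3]=[N:7][C:9]1(C)C`, N4-C6 forms and N7-C9 forms, and the product is `CC(C)O[C@H]1N(C)N=NC1(C)C`. On the methyl-bearing carbon at substituted nitrogen path, `C[N:4]=[N+:3]=[N-:7].CC(C)O[CH:6]=[C:9](C)C>>CC(C)O[C@@H:6]1[N:7]=[N:3][N:4](C)[C:9]1(C)C`, N4-C9 forms and N7-C6 forms, and the product is `CC(C)O[C@@H:6]1[N:7]=[N:3][N:4](C)[C:9]1(C)C`. Each product holds a ring of five atoms: C6, C9 and the three nitrogens. On both paths N4-N3 drops to a single bond and C6-C9 drops to a single bond.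

What do the two transition states look like? How high is each barrier? Which pairing has the lower one, and what differs between the two saddle points?

At each transition state the reacting atoms form a ring of five atoms. Take the pairing of C9 with N7. How far apart are the atoms that are about to bond, and how much of the new bonds exists already? Bond orders come in here, and bond orders are Wiberg bond orders in the IAO basis, at B3LYP-D3(BJ)/def2-SVP. The optimised structure has lengths of 2.29 Å for N4-C6 and 2.01 Å for N7-C9 at the transition state of the methyl-bearing carbon at terminal nitrogen path. As for progress, N4-C6 has made 26% of its change in bond order, and N7-C9 has made 45% of its change in bond order.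

The same questions go to the other pairing, with C9 now bound for N4. The saddle point shows lengths of 2.19 Å for N4-C9 and 2.15 Å for N7-C6 at the transition state of the methyl-bearing carbon at substituted nitrogen path. As for progress, N4-C9 has made 31% of its change in bond order, and N7-C6 has made 36% of its change in bond order.

What does it take to reach these two structures from the starting molecules? Unless something else is named, barriers are counted from the separated molecules and given in electronic energy, in the gas phase, at ωB97M-V/def2-TZVP//B3LYP-D3(BJ)/def2-SVP. Going from the methyl-bearing carbon at terminal nitrogen path to the methyl-bearing carbon at substituted nitrogen path raises the barrier in electronic energy above the separated molecules at ωB97M-V/def2-TZVP//B3LYP-D3(BJ)/def2-SVP in the gas phase by 2.7 kcal/mol, from 19.7 kcal/mol to 22.4 kcal/mol. On the question of the pairing, the methyl-bearing carbon at terminal nitrogen path is favoured over the methyl-bearing carbon at substituted nitrogen path, of the paths computed.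

What sets the two transition states apart? Take the new bonds one path at a time, and begin with the pairing of C9 with N7: which of its two bonds has come further? At the transition state of the methyl-bearing carbon at terminal nitrogen path, N4-C6 is less advanced than N7-C9, and N4-C6 at the transition state of the methyl-bearing carbon at terminal nitrogen path, 2.29 Å, is longer than N7-C9, 2.01 Å. On the other path, how do the two distances compare? N4-C9 at the transition state of the methyl-bearing carbon at substituted nitrogen path, 2.19 Å, is longer than N7-C6, 2.15 Å. And where do the saddle points lie on the way from the starting molecules to the ring? The transition state is early in both paths.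

The two rings contain the same atoms. N4, with its methyl group, is bound to C6 in one and to C9 in the other. How do the two ends of the paths compare? The reaction energy in electronic energy between the separate, relaxed molecules of the two sides at ωB97M-V/def2-TZVP//B3LYP-D3(BJ)/def2-SVP in the gas phase on the methyl-bearing carbon at terminal nitrogen path, -35.0 kcal/mol, is lower than that on the methyl-bearing carbon at substituted nitrogen path, -32.2 kcal/mol.

One more comparison of the two barriers remains: the barrier in electronic energy above the separated molecules at B3LYP-D3(BJ)/def2-SVP in the gas phase on the methyl-bearing carbon at terminal nitrogen path, 13.3 kcal/mol, is lower than that on the methyl-bearing carbon at substituted nitrogen path, 15.6 kcal/mol.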